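Question: what happens to the bonds in the step `O=C[C:7]1=[C:4](Cl)[CH2:5][O:3][C:9](=O)[CH2:2]1>>O=C[C:7]([C:4](Cl)=[CH2:5])=[CH2:2].O=[C:9]=[O:3]`, and how high is its barrier?

Answer: two bonds have to break, C2-C9 and C5-O3, and as drawn no bond forms between atoms that were apart. C2-C7 rises to a double bond. C4-C5 rises to a double bond as well, and O3-C9 rises to a double bond too. C7-C4 drops to a single bond.

These bonds are best placed on the reactant, `O=C[C:7]1=[C:4](Cl)[CH2:5][O:3][C:9](=O)[CH2:2]1`, a six-membered lactone. Going round the ring, the atoms are C7, C4, C5, O3, C9 and C2. C7 carries the formyl group and C4 carries the chlorine, and these two carbons share the one carbon-carbon double bond of the ring. C5 and C2 are methylene carbons. C9 is the carbonyl carbon of the ester group, bonded to the ring oxygen O3 and to C2. Every one of the six ring bonds therefore changes in this step, and the ring opens into two molecules.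

Curved arrows show the bookkeeping: three electron pairs go round the ring. The pair of C2-C9 goes into C2-C7, the second pair of C7-C4 goes into C4-C5, and the pair of C5-O3 goes into O3-C9.

One fragment is `[CH2:5]=[C:4](Cl)[C:7](=[CH2:2])C=O`, in which C2 and C5 are the two methylene ends of a diene, joined through C7-C4. The formyl group and the chlorine stand on the same carbons as in the reactant. The other fragment is carbon dioxide, `O=[C:9]=[O:3]`, made of C9, O3 and the carbonyl oxygen.

Energies are electronic, at B3LYP-D3(BJ)/def2-SVP; the barrier is counted from the minimum at the reactant end of the path; each number in a solvent rests on single points at the gas-phase geometries and is set against the gas phase; 0.5 kcal/mol or less counts as about the same.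

For the break-up of this ring, the calculation gives a barrier of 47.2 kcal/mol in the gas phase.

In acetonitrile the conductor-like model lowers the barrier by 1.1 kcal/mol and SMD lowers it by 0.9 kcal/mol.

In toluene the conductor-like model lowers the barrier by 0.4 kcal/mol and SMD leaves it unchanged to the tenth of a kcal/mol: both count as about the same as in the gas phase.

In the conductor-like model the barrier comes out 0.7 kcal/mol lower in acetonitrile than in toluene.

The charges are IAO charges.

The labelled atoms are the ring atoms C2, C4, C5, C7, C9 and O3 as drawn, and at them C2-C9 and C5-O3 break, C2-C7, C4-C5 and O3-C9 rise to double bonds, and C7-C4 drops to a single bond.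

At the transition state the labelled atoms bear 0.13 e more charge, signs aside, than at the reactant end of the path.

In every 100 steps computed alike whose labelled atoms bear over 0.10 e more charge, signs aside, at the transition state, acetonitrile in the conductor-like model lowers the barrier in 64, raises it in 16 and leaves it about the same in 20: this step belongs to the 64 with the lower barrier; in SMD acetonitrile lowers this step's barrier.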